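How high is the barrier when an aldehyde takes up two hydrogens from a ruthenium complex? The answer begins with the drawing, which holds two partners, a pyrrole aldehyde and a ruthenium hydride: `c1cc([CH:4]=[O:6])n(Nc2ccncc2)c1.[RuH:3]1<-2<-3<-4<-5<-6(<-[NH:1](CC[O]1)C)<-[cH]1[cH]6[cH]5[cH]2[cH]3[cH]41>>c1cc([CH2:4][OH:6])n(Nc2ccncc2)c1.[Ru:3]<-1<-2<-3<-4<-56(<-[cH]7[cH]5[cH]4[cH]3[cH]1[cH]72)[O]CC[N:1]6C`. The step is the reduction of a carbonyl group by a ruthenium hydride and the amine bound beside it. An arrow in the drawing shows a ligand atom that lends electrons to the metal, and arrows from neighbouring carbons stand for one side-on hold. The coordinates and energies were obtained with the neural network potential OrbMol v2. The ligands on Ru3 at the start include benzene and an amino alkoxide. H3 sits on Ru3 as the hydride, and N1, itself bonded to Ru3, carries H1, a methyl group and the carbon chain that ends at the alkoxide oxygen on the metal. That chain closes a ring through Ru3. On the other partner, C4 belongs to the aldehyde group, with O6 as its oxygen, and stands on a pyrrole ring whose nitrogen holds an amino link to a pyridine ring. In the drawing C4-H3 and O6-H1 form, and Ru3-H3 and N1-H1 break. The two drawn molecules lie together as one complex at the start and at the end. After the step, the pyrrole ring carries a primary alcohol, and the metal keeps benzene, N1 and the alkoxide oxygen.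

The forecaster saw the drawing, the kind of step, the method and a note on the starting form, and no number. The forecaster reasoned that the hydride on Ru3 was electron-rich and the proton on N1 acidic, which placed O6 within hydrogen-bonding reach of H1 and brought C4 beside H3 in one concerted ring. It judged that the start was already this hydrogen-bonded complex, leaving only the hydride shift to pay for. It reasoned that the alkoxide arm activated the hydride, that benzene added little beyond bulk, and that the pyrrole ring pushed electron density into the carbonyl and made C4 less electrophilic, and it expected a barrier low but not negligible. It expected the hydride to lead and the proton to lag, finishing just after the saddle point, at an early to central stage with the bond from metal to hydride only a little stretched and the new bond to carbon still long. For the energy change, it weighed the lost carbonyl conjugation with pyrrole and the unsaturated metal amide left behind against donation from alkoxide and nitrogen and a strong hydrogen bond from the new alcohol to N1, and it settled on an almost thermoneutral step, slightly uphill.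

The energies come first, then the geometry of the saddle point. OrbMol v2 imitates ωB97M-V/def2-TZVPD, and a small network taught at that level on like steps corrected the electronic energies. The electronic energies hold no zero-point energy, while a hydrogen moves in this step. The zero is the first minimum, with gas-phase electronic energy. The energy profile crosses a saddle point 14.1 kcal/mol above the start, and the end has an activation barrier of 16.9 kcal/mol for the way back. The barrier starts from a single conformer and arrangement of the partners, and a lower one may exist. For the barrier the forecast stood at 8.0 kcal/mol, 6.1 kcal/mol too low. The step ends 2.8 kcal/mol below its start. For end minus start the guess came to 1.0 kcal/mol, 3.8 kcal/mol too high. The path runs through to the alcohol, and it is less sure that no ion pair, with the hydride alone moved, lies on the way behind a saddle point of its own. The aromatic ring on C4 points away from the ring ligand of Ru3, and the opposite arrangement was not computed.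

The geometry of the saddle point comes next. At the transition state the hydride lies nearer to carbon than to the metal but still bridges both, and the proton is on the move. At the transition state C4-H3 is 1.19 Å. For C4-H3 in the transition structure the guess came to 1.55 Å, 0.36 Å too long. Ru3-H3 comes to 2.01 Å at the saddle. On Ru3-H3 at the saddle point the forecaster offered 1.72 Å, which is 0.29 Å too short. At the transition state O6-H1 reads 1.44 Å, and N1-H1 comes to 1.12 Å in the transition structure. At the transition state O6-C4 is 1.34 Å, and Ru3-N1 is 2.12 Å at the saddle point. The angle Ru3-H3-C4 is 133° in the transition state, and at the transition state the angle N1-H1-O6 comes to 167°. No bond lengths are given for the start and the end, as too few were checked.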